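Start with the bonds to be made and broken, and take them from the drawing alone: `C=C/[CH:6]=[N+:1](/C)[O-:3].c1coc([C:4]#[CH:7])n1>>C=C[C@@H:6]1[N:1](C)[O:3][C:4](c2ncco2)=[CH:7]1`. Two bonds are new, C6-C7 and O3-C4. C6-N1 drops to a single bond. C7-C4 is drawn triple in the alkyne and double in the ring. Of the links between atoms, none is lost outright: N1 stays joined to O3, and C6 stays joined to N1.

Whose atoms are these? C6 carries the vinyl group and a hydrogen, N1 carries the methyl group and a formal positive charge, and O3 carries a formal negative charge. C4 carries the oxazole ring, and C7 is the terminal carbon with its hydrogen. The drawing joins O3 to C4 and C6 to C7, and those formal charges are gone from the drawn product. Its new ring holds five atoms: C6, N1, O3, C4 and C7. C6 is drawn there as a stereocentre.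

As drawn, from left to right, this step is a 1,3-dipolar cycloaddition of a nitrone to an alkyne.

A drawing gives atoms and links, and anything beyond them has to be taken from the calculation. Two conventions govern all that comes next. Here the level is B3LYP-D3(BJ)/def2-SVP in the gas phase, energies are told in electronic energy and a barrier is measured from the complex of the two partners, save where something else is named. The bond orders are of Wiberg's kind, in the IAO basis and the charges are IAO charges.

Where does the transition state lie? The transition state lies at 40% of the stretch of the path in which the bonds change.

How far apart do C6 and C7 stand, and O3 and C4? 40% into the stretch of the path in which the bonds change, the electronic energy at B3LYP-D3(BJ)/def2-SVP in the gas phase stands at 18.4 kcal/mol above the complex of the two partners; C6-C7 is 2.10 Å long (bond order 0.39), O3-C4 is 2.16 Å long (0.29).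

What does the climb cost? The calculation gives an 18.4 kcal/mol barrier above the complex of the two partners, in electronic energy at B3LYP-D3(BJ)/def2-SVP in the gas phase. A second reckoning on the same geometry gives a 19.5 kcal/mol barrier above the complex of the two partners, in electronic energy at ωB97M-V/def2-TZVP//B3LYP-D3(BJ)/def2-SVP in the gas phase.

Does the transition state count as early or late? Early or late is judged here by the bond orders: on average the two forming bonds have come 33% of their way at the transition state (early under 40%, late over 60%), which makes it early; the place on the way, in per cent of the stretch, is a second measure.

One more matter can be stated plainly: the path has a single stage.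

On the descent, what has become of C6-C7 and O3-C4? 97% into the stretch of the path in which the bonds change, the electronic energy at B3LYP-D3(BJ)/def2-SVP in the gas phase stands at 21.3 kcal/mol below the complex of the two partners; C6-C7 is 1.55 Å long (bond order 0.95), O3-C4 is 1.46 Å long (0.95).

Caution, though: the point at 97% of that stretch is not the path's end: its energy stands 13.6 kcal/mol above the minimum at the product end of the path. The calculation finds a reaction energy that comes to -34.9 kcal/mol between the minima at the two ends of the path, in electronic energy at B3LYP-D3(BJ)/def2-SVP in the gas phase.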